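The bonds that have to be made in `CCOC(=O)[C:3]#[N+:2][S-:4].CC(C)(C)[C:9]#[CH:5]>>CCOC(=O)[c:3]1[n:2][s:4][cH:5][c:9]1C(C)(C)C` are C3-C9 and S4-C5, and the bonds that have to give up bond order are C3-N2 and C9-C5. The step drawn here, read from left to right, is a 1,3-dipolar cycloaddition of a nitrile sulfide to an alkyne. Nothing breaks outright in this step. In the nitrile sulfide, the reacting atoms form the chain C3, N2, S4. C3 is joined to N2 by a triple bond, and N2 is joined to S4 by a single bond. As drawn, N2 bears a positive formal charge and S4 a negative one, and S4 has no other neighbour. C3 has one further substituent, the ethyl ester group, attached through its carbonyl carbon. The alkyne is a terminal one, with C9 and C5 joined by the triple bond. C5 is the end that bears a hydrogen atom. C9 bears no hydrogen; it carries a tert-butyl group, attached through the quaternary carbon of that group. The labels pair the ends of the two reactants: C3 of the nitrile sulfide meets C9, the substituted alkyne carbon, and S4 meets C5, the carbon with the hydrogen. N2 gains no new neighbour and stays between C3 and S4. The ester group and the tert-butyl group take no part in the bond changes as drawn. The product carries no formal charges and holds a new five-membered ring of three carbons, one nitrogen and one sulfur. In that ring, S4 is now bonded to both N2 and C5, and C3 and C9 are neighbours bearing the ester and tert-butyl groups. Barriers from the separated molecules, in electronic energy, in the gas phase, on geometries optimised at B3LYP-D3(BJ)/def2-SVP. 14.1 kcal/mol at M06-2X/def2-TZVP, 11.9 kcal/mol at ωB97M-V/def2-TZVP: this step's barrier moves by -2.2 kcal/mol between the two. Of its class 298 steps are computed alike: for them that move has a median of -1.8 kcal/mol, and eight of ten lie between -2.5 kcal/mol and -1.2 kcal/mol: this step lies inside that span. Add the class's median to a barrier at M06-2X/def2-TZVP: in eight of ten or more of these steps the sum lay within 0.7 kcal/mol of the barrier at ωB97M-V/def2-TZVP; on a next step of the class allow for as much. On this step itself 14.1 kcal/mol with the median added gives 12.3 kcal/mol, 0.4 kcal/mol from the 11.9 kcal/mol at ωB97M-V/def2-TZVP: within that allowance.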